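The question: for the step `[H]/[N:6]=[C:8](/N)[C:9](N)=[C:3](C)C>>C[C:3]1(C)[C:9]2(N)[NH:6][C:8]21N`, how large is the barrier in each of two kinds of calculation on one set of geometries, where does this step stand in its class, and what allowance does that give for a next step of the class? In the reactant `[H]/[N:6]=[C:8](/N)[C:9](N)=[C:3](C)C`, N6 carries one hydrogen, C8 next to it carries an amino group, C9 carries a second amino group, and C3 carries two methyl groups. What changes in this step is this: a carbon-carbon bond forms, a carbon-nitrogen bond forms, a carbon-carbon double bond becomes a single bond and a carbon-nitrogen double bond becomes a single bond; the class of this step holds steps that start from one molecule, taken from a public data set and computed anew, that share one pattern of such changes with it. The class takes in which changing bonds share an atom and leaves out all else in a structure; in size the members go up to 9 non-hydrogen atoms.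

The reacting atoms lie in one unbranched chain, N6, C8, C9, C3, with a double bond at each end. None of the three carbons of this chain bears a hydrogen. C8 is bonded to two nitrogens, N6 and its amino nitrogen, C9 to one and C3 to none. Each new bond joins two atoms of the chain that stand one atom apart: C8-C3 forms across C9, and C9-N6 forms across C8. C9-C3 drops to a single bond, and C8-N6 drops to a single bond. The product `C[C:3]1(C)[C:9]2(N)[NH:6][C:8]21N` consists of two three-membered rings that share C8 and C9, one of three carbons with C3 and one with N6. C3 is now a ring carbon with two methyl groups, N6 a ring nitrogen with one hydrogen, and C8 and C9 are shared ring carbons with one amino group each.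

Gas phase, electronic energies, barriers from the minimum at the reactant end of the path; the geometries come from B3LYP-D3(BJ)/def2-SVP. Between B3LYP/def2-SVP and B3LYP-D3(BJ)/def2-SVP this step's barrier moves by +0.3 kcal/mol: from 84.5 kcal/mol to 84.8 kcal/mol. The class's own record, 91 steps computed alike: a median move of -0.4 kcal/mol, eight of ten from -1.6 kcal/mol to +0.5 kcal/mol: this step lies inside that span. In the median the class hardly moves, by -0.4 kcal/mol: what matters is the allowance; for a next step of this class computed alike, add the class's median to its barrier at B3LYP/def2-SVP and allow 1.2 kcal/mol either way for the barrier at B3LYP-D3(BJ)/def2-SVP: in the class itself that held for eight of ten or more of the steps. This step's own barriers, 84.5 kcal/mol at B3LYP/def2-SVP and 84.8 kcal/mol at B3LYP-D3(BJ)/def2-SVP, differ by 0.3 kcal/mol; once the median is added the distance is 0.7 kcal/mol (the sum: 84.1 kcal/mol): within the allowance; on this step the median added makes the miss larger, not smaller. The 91 steps counted include this step.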